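How high is the barrier of this step, and which of the numbers quoted for it should I call the barrier?

Start with the drawing: `[N-:6]=[N+:4]=[O:8].CO[C:5](C)=[CH2:3]>>CO[C@@:5]1(C)[O:8][N:4]=[N:6][CH2:3]1`. C5 carries a methoxy group and a methyl group, and a double bond joins it to the methylene end, C3. In the other molecule N6, N4 and O8 form a chain, with N4 between the two ends. Two bonds form, O8-C5 and N6-C3. O8-N4 and C5-C3 each drop to a single bond. The product is a ring of five atoms: C5, O8, N4, N6 and C3.

The step drawn here, read from left to right, is a 1,3-dipolar cycloaddition of nitrous oxide to an alkene.

A forecaster reasoned from these structures that the dipole must bend and give up its stability on the way to the saddle point. The methoxy group was thought to ease the climb relative to a plain alkene. The forecaster argued that exchanging two pi bonds for two sigma bonds should release energy. It expected the weak oxygen-nitrogen single bond and the lost conjugation of the methoxy group to moderate that gain.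

Now to your question, with one convention first: unless the sentence names something else, read every energy as electronic energy at ωB97M-V/def2-TZVP on geometries from B3LYP-D3(BJ)/def2-SVP in the gas phase and every barrier as measured from the separated molecules. The saddle point then stands at a 28.5 kcal/mol barrier at ωB97M-V/def2-TZVP//B3LYP-D3(BJ)/def2-SVP in the gas phase, in electronic energy, above the separated molecules. The blind forecast of 27.0 kcal/mol for the barrier in electronic energy above the separated molecules at ωB97M-V/def2-TZVP//B3LYP-D3(BJ)/def2-SVP in the gas phase proved 1.5 kcal/mol too low, which counts as a hit.

That was the bare electronic energy, and the same saddle point can be quoted in other kinds of energy. Take zero-point energy next, and the step has a 29.2 kcal/mol barrier at ωB97M-V/def2-TZVP//B3LYP-D3(BJ)/def2-SVP in the gas phase, in electronic energy with zero-point energy, above the separated molecules. Enthalpy comes next, with a 28.6 kcal/mol barrier at ωB97M-V/def2-TZVP//B3LYP-D3(BJ)/def2-SVP in the gas phase, in enthalpy, above the separated molecules. Free energy then stands at a 39.9 kcal/mol barrier at ωB97M-V/def2-TZVP//B3LYP-D3(BJ)/def2-SVP in the gas phase, in free energy (harmonic, 1 atm), above the separated molecules. Changing the treatment of the low modes gives a 40.1 kcal/mol barrier at ωB97M-V/def2-TZVP//B3LYP-D3(BJ)/def2-SVP in the gas phase, in free energy (low modes after Grimme, 1 atm), above the separated molecules.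

The standard state says at which pressure or concentration a free energy is quoted; for dissolved molecules it is a fixed molar concentration in place of a fixed gas pressure. With the molar standard state, the harmonic treatment comes to a 38.0 kcal/mol barrier at ωB97M-V/def2-TZVP//B3LYP-D3(BJ)/def2-SVP in the gas phase, in free energy (harmonic, 1 M), above the separated molecules. Keeping that standard state, the Grimme treatment arrives at a 38.2 kcal/mol barrier at ωB97M-V/def2-TZVP//B3LYP-D3(BJ)/def2-SVP in the gas phase, in free energy (low modes after Grimme, 1 M), above the separated molecules.

From where is all this counted? Every barrier so far stands above the separated molecules. The two partners also form a complex at the reactant end of the path, and from that minimum the calculation has a 31.3 kcal/mol barrier at ωB97M-V/def2-TZVP//B3LYP-D3(BJ)/def2-SVP in the gas phase, in electronic energy, above the complex of the two partners. Counted from the complex of the two partners the barrier in electronic energy at B3LYP-D3(BJ)/def2-SVP in the gas phase is 3.9 kcal/mol higher than counted from the separated molecules. One caution: in a basis of this size each partner borrows the other's basis functions once the two are close, which lowers the complex and the transition state by a few kcal/mol against the separated molecules (basis-set superposition).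

Last, where does the step lead? The path ends with a -11.0 kcal/mol reaction energy at ωB97M-V/def2-TZVP//B3LYP-D3(BJ)/def2-SVP in the gas phase, in electronic energy, between the minima at the two ends of the path. The same path also carries a -4.6 kcal/mol reaction energy at B3LYP-D3(BJ)/def2-SVP in the gas phase, in electronic energy, between the minima at the two ends of the path. The step shows a -13.7 kcal/mol reaction energy at ωB97M-V/def2-TZVP//B3LYP-D3(BJ)/def2-SVP in the gas phase, in electronic energy, between the separate, relaxed molecules of the two sides. The blind forecast of -18.0 kcal/mol for the reaction energy in electronic energy between the separate, relaxed molecules of the two sides at ωB97M-V/def2-TZVP//B3LYP-D3(BJ)/def2-SVP in the gas phase proved 4.3 kcal/mol too low.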